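`[H]/N=[C:3](\[CH:8]=O)[C:7](C)=[CH2:2]`

C8-C2 has to be made and C3-C8 has to be broken in `[H]/N=[C:3](\[CH:8]=O)[C:7](C)=[CH2:2]>>C[C:7]([CH2:2][CH:8]=O)=[C:3]=N`. A class means here the same pattern of bonds that form, break or change their order, between the same elements; its members are steps of two public data sets, computed anew. Notes on the reactant, atom by atom. C3 is an imine carbon: it has a double bond to a nitrogen that carries one hydrogen, plus single bonds to two carbons, C8 and C7. C8 is a formyl carbon, with a double bond to oxygen and one hydrogen of its own, and C3-C8 is its one link to the carbon skeleton. C7 is the central carbon of an isopropenyl group: it bears a methyl group, a single bond to C3 and a double bond to C2. C2 is the methylene end of that group and carries two hydrogens. The reactant is therefore an open-chain molecule, an aldehyde and an imine on neighbouring carbons, with the alkene attached at the imine carbon. Now the changes. The formyl group changes its carbon: C3-C8 breaks and C8-C2 forms, and C8 keeps its oxygen and its hydrogen. The methyl group on C7 plays no part in the bond list, and every hydrogen stays on the atom that holds it as drawn. C3-C7 rises to a double bond, and C7-C2 drops to a single bond. At the saddle point the reacting atoms C3, C7, C2 and C8 form a ring of four atoms. The product `C[C:7](=[C:3]=N)[CH2:2][CH:8]=O` is a ketenimine: C3 now bears two double bonds, one to nitrogen and one to C7, and C2 is a methylene carbon that links C7 to the formyl carbon. On geometries from B3LYP-D3(BJ)/def2-SVP throughout: electronic energies in the gas phase, with barriers from the minimum at the reactant end of the path. This step's barrier reads 60.9 kcal/mol at M06-2X/def2-TZVP and 62.7 kcal/mol at ωB97M-V/def2-TZVP, a move by +1.8 kcal/mol. Of its class 808 steps are computed alike: for them that move has a median of +0.4 kcal/mol, and eight of ten lie between -1.1 kcal/mol and +2.2 kcal/mol: this step lies inside that span. Between M06-2X/def2-TZVP and ωB97M-V/def2-TZVP the class's median move is small, +0.4 kcal/mol: on a next step of this class computed alike it is the allowance that counts: 1.8 kcal/mol around the barrier at M06-2X/def2-TZVP with the median added, as in eight of ten or more of these steps. On this step itself 60.9 kcal/mol with the median added gives 61.3 kcal/mol, 1.4 kcal/mol from the 62.7 kcal/mol at ωB97M-V/def2-TZVP: within that allowance; taken as it is, the barrier at M06-2X/def2-TZVP misses that at ωB97M-V/def2-TZVP by 1.8 kcal/mol; this step is itself among the 808 steps counted.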